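`C=[CH:3][NH:6][CH2:5][NH:4]C(N)N`

Take the ring of four reacting atoms at the saddle point, C3, N4, C5 and N6, in the reaction `C=[CH:3][NH:6][CH2:5][NH:4]C(N)N>>C=[CH:3][NH:4]C(N)N.[NH:6]=[CH2:5]`. The class of this step gathers steps that start from one molecule, drawn from a public data set and recomputed at one level, in each of which, as here, a carbon-nitrogen bond forms, two carbon-nitrogen bonds break and a carbon-nitrogen single bond becomes a double bond. In the steps of one class the same bonds change and the same ones share an atom; the members have at most 10 non-hydrogen atoms.

What do you have in the reactant `C=[CH:3][NH:6][CH2:5][NH:4]C(N)N`? It is an open chain. At one end stands a vinyl group, and its inner carbon is C3, which bears one hydrogen and is bonded to N6. N6 is a nitrogen with one hydrogen, and its other neighbour is C5, a methylene carbon. C5 is bonded to N4, another nitrogen with one hydrogen. The remaining neighbour of N4 is a carbon that bears one hydrogen and two amino groups.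

Which bonds change? N6-C3 breaks and C5-N4 breaks. N4-C3 forms as a new bond, and C5-N6 rises to a double bond. How many molecules do you end with? Two. In `C=[CH:3][NH:4]C(N)N` the vinyl group stands on N4, which now bears C3, its hydrogen and the carbon with the two amino groups. The other product, `[CH2:5]=[NH:6]`, is an imine: N6 bears one hydrogen and C5 bears two.

Measured from the minimum at the reactant end of the path, the two barriers share one level, B3LYP-D3(BJ)/def2-SVP, which also gave geometries and harmonic frequencies; the gas counts as ideal, 1 atm, 298.15 K; in this class one molecule passes through the saddle point. To reach a free energy of activation the electronic barrier is corrected for zero-point energy, for thermal enthalpy and, through minus the temperature times its change, for entropy. In electronic energy the barrier is 78.1 kcal/mol, in free energy 77.0 kcal/mol: this step's correction comes to -1.1 kcal/mol. The class is counted over 156 steps: their median correction is -1.9 kcal/mol, and four in five of them fall between -3.6 kcal/mol and -0.6 kcal/mol; the step told here lies inside that range. On a further step of the class take 1.9 kcal/mol off the electronic barrier and keep a margin of 1.7 kcal/mol: that held in at least four of five counted steps. The rule's answer for this step is 76.2 kcal/mol, the calculated barrier 77.0 kcal/mol; they part by 0.8 kcal/mol: inside the margin.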